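Study note, reading the groups on the reacting atoms straight off the drawing of `CC(=O)[CH:2]=[N+:5]=[N-:4].CCO[C:6](C)=[CH2:1]>>CCO[C@@:6]1(C)[N:4]=[N:5][C@H:2](C(C)=O)[CH2:1]1`. C2 carries one hydrogen and an acetyl group, so the carbonyl carbon of that ketone sits right next to C2. C2 is double-bonded to N5, the central nitrogen of the diazo group, which bears the formal plus charge. N5 is double-bonded in turn to N4, the terminal nitrogen, which bears the formal minus charge. On the other partner, `[CH2:1]=[C:6](C)OCC`, C6 carries a methyl group and an ethoxy group, and the ethoxy oxygen is bonded directly to C6. C1 is the methylene end of the C1-C6 double bond, with two hydrogens and no substituent.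

Now the connections in the drawn product, `CCO[C@:6]1(C)[CH2:1][C@@H:2](C(C)=O)[N:5]=[N:4]1`. C2 is bonded to C1 and N4 is bonded to C6, so the three-atom chain of the diazo partner and the two carbons of the alkene close into a five-membered ring, running C2, N5, N4, C6, C1 around it. The acetyl-bearing carbon meets the methylene end, and the terminal nitrogen meets the carbon with the ethoxy group. C6 ends up with four non-hydrogen neighbours: the ethoxy oxygen, the methyl carbon, N4 and C1. C2 keeps its hydrogen and its acetyl group and is now also bonded to C1. Both C2 and C6 are stereocentres as drawn. The product has no formal charges, and N4 and N5 are joined by a double bond within the ring. At the saddle point the reacting atoms form a ring of five atoms, and the acetyl carbonyl group is s-cis to the reacting C2-N5 double bond.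

Each number in a solvent rests on single points at the gas-phase geometries, in electronic energy at B3LYP-D3(BJ)/def2-SVP, and is set against the gas phase; the barrier is counted from the complex of the two partners; up to 0.5 kcal/mol counts as about the same. The calculation finds a barrier of 26.5 kcal/mol in the gas phase for this step. The conductor-like model lowers the barrier by 0.4 kcal/mol in acetonitrile and lowers it by 0.2 kcal/mol in toluene: both count as about the same as in the gas phase. SMD lowers the barrier by 1.0 kcal/mol in acetonitrile and lowers it by 0.7 kcal/mol in toluene. Between the conductor-like model and SMD the barrier differs most for acetonitrile: by 0.6 kcal/mol, SMD's being the lower. Charges are IAO charges. The labelled atoms are the methylene carbon C1, the acetyl-bearing carbon C2, the terminal nitrogen N4, the central nitrogen N5 and the ethoxy-bearing carbon C6; at these, C2-C1 and N4-C6 form, C2-N5 drops to a single bond, C1-C6 drops to a single bond, and N5-N4 is drawn double on both sides. Signs aside, the labelled atoms bear 0.35 e less charge at the transition state than at the reactant end of the path. In every 100 steps computed alike whose labelled atoms bear over 0.10 e less charge, signs aside, at the transition state, acetonitrile in the conductor-like model lowers the barrier in 31, raises it in 33 and leaves it about the same in 36: this step belongs to the 36 with about the same barrier; in SMD acetonitrile lowers this step's barrier.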